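In the reactant `CN(C)[C:4]([O:8][C@H:6](C)[CH:7]=[CH2:2])=[CH2:5]` a dimethylamino group sits on C4, the carbon that also carries O8 and the methylene end C5. On the other side of O8, C6 bears a methyl group and the vinyl unit C7 and C2. The product `CN(C)[C:4](=[O:8])[CH2:5][CH2:2]/[CH:7]=[CH:6]/C` is read off against this. C5-C2 forms and O8-C6 breaks, C4-O8 rises to a double bond and C6-C7 rises to a double bond, while C5-C4 drops to a single bond and C7-C2 drops to a single bond. In the calculation the reacting atoms form a ring of six atoms at the transition state, in a chair shape.

The forecaster reasoned that the amino group would push electron density toward C5 and would steady positive character at C4 as the bond to oxygen loosens. It reasoned that the methyl group on C6 would weaken the breaking bond somewhat. The barrier was therefore expected to lie below that of an unsubstituted allyl vinyl ether. For the reaction energy the forecaster argued that the new carbonyl group would be that of an amide, and that the internal trans alkene should add some further gain.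

As to convention, energies are given in electronic energy at ωB97M-V/def2-TZVP//B3LYP-D3(BJ)/def2-SVP in the gas phase, unless something else is named, and a barrier is counted from the reactant at its lowest located minimum. For the climb to the saddle point the calculation finds a barrier of 23.3 kcal/mol in electronic energy above the reactant at its lowest located minimum at ωB97M-V/def2-TZVP//B3LYP-D3(BJ)/def2-SVP in the gas phase. On this height, the blind forecast of 24.0 kcal/mol for the barrier in electronic energy above the reactant at its lowest located minimum at ωB97M-V/def2-TZVP//B3LYP-D3(BJ)/def2-SVP in the gas phase came out 0.7 kcal/mol too high, which counts as a hit. The two sides are separated by a reaction energy in electronic energy between the separate, relaxed molecules of the two sides at ωB97M-V/def2-TZVP//B3LYP-D3(BJ)/def2-SVP in the gas phase that comes to -32.9 kcal/mol. The blind forecast of -27.0 kcal/mol for the reaction energy in electronic energy between the separate, relaxed molecules of the two sides at ωB97M-V/def2-TZVP//B3LYP-D3(BJ)/def2-SVP in the gas phase came out 5.9 kcal/mol too high.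

The same saddle point can be quoted in other kinds of energy. With vibrational zero-point terms included one obtains a barrier of 22.2 kcal/mol in electronic energy with zero-point energy above the reactant at its lowest located minimum at ωB97M-V/def2-TZVP//B3LYP-D3(BJ)/def2-SVP in the gas phase. The enthalpy of activation is the difference in enthalpy between the saddle point and the reactant, thermal terms included. Here it appears as a barrier of 21.8 kcal/mol in enthalpy above the reactant at its lowest located minimum at ωB97M-V/def2-TZVP//B3LYP-D3(BJ)/def2-SVP in the gas phase. Next comes a barrier of 23.2 kcal/mol in free energy (harmonic, 1 atm) above the reactant at its lowest located minimum at ωB97M-V/def2-TZVP//B3LYP-D3(BJ)/def2-SVP in the gas phase. A different handling of the low modes yields a barrier of 22.7 kcal/mol in free energy (low modes after Grimme, 1 atm) above the reactant at its lowest located minimum at ωB97M-V/def2-TZVP//B3LYP-D3(BJ)/def2-SVP in the gas phase. The change of standard state leaves a barrier of 22.7 kcal/mol in free energy (low modes after Grimme, 1 M) above the reactant at its lowest located minimum at ωB97M-V/def2-TZVP//B3LYP-D3(BJ)/def2-SVP in the gas phase.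

The level of theory is the second variable: keeping the structures of the saddle point and of the minima on both sides as B3LYP-D3(BJ)/def2-SVP gave them, the barrier in electronic energy above the reactant at its lowest located minimum in the gas phase is 17.9 kcal/mol at B3LYP-D3(BJ)/def2-SVP, 16.4 kcal/mol at B3LYP-D3(BJ)/6-31G(d), 23.5 kcal/mol at M06-2X/6-31G(d) and 23.3 kcal/mol at ωB97M-V/def2-TZVP. Expressed as shifts, set against B3LYP-D3(BJ)/def2-SVP, B3LYP-D3(BJ)/6-31G(d)//B3LYP-D3(BJ)/def2-SVP lowers the barrier, counted from the reactant at its lowest located minimum, by 1.5 kcal/mol, both in electronic energy in the gas phase. Likewise, set against B3LYP-D3(BJ)/def2-SVP, M06-2X/6-31G(d)//B3LYP-D3(BJ)/def2-SVP raises the barrier, counted from the reactant at its lowest located minimum, by 5.6 kcal/mol, both in electronic energy in the gas phase.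

The medium comes last. For acetonitrile, going from the gas phase to the SMD (solvation model based on density) continuum model of acetonitrile at B3LYP-D3(BJ)/def2-SVP, in electronic energy, moves the barrier, counted from the reactant at its lowest located minimum, by 0.0 kcal/mol, which counts as about the same. For toluene, going from the gas phase to the SMD (solvation model based on density) continuum model of toluene at B3LYP-D3(BJ)/def2-SVP, in electronic energy, moves the barrier, counted from the reactant at its lowest located minimum, by 0.5 kcal/mol, which counts as about the same.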